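Start with the reaction as drawn, `C[C:7](C)=[N+:3]=[N-:6].CC1(C)CC(C)(C)[C:8]1=[S:9]>>CC1(C)CC(C)(C)[C:8]12[N:6]=[N:3][C:7](C)(C)[S:9]2`, and look at what sits on the atoms that react. On the left you have two molecules. In the diazo compound, C7 carries two methyl groups and is joined by a double bond to N3; N3 bears a positive formal charge and the terminal N6 a negative one. In the other molecule, C8 stands in a four-membered carbon ring and is joined by a double bond to S9, which lies outside that ring. Each of the two ring carbons next to C8 carries two methyl groups.

The step drawn here, read from left to right, is a 1,3-dipolar cycloaddition of a diazo compound to a thiocarbonyl group.

What is new on the product side? Two bonds form: C7-S9 joins the diazo carbon to the sulfur, and N6-C8 joins the terminal nitrogen to the thiocarbonyl carbon. Which bonds are gone? Neither partner loses a connection outright, but C7-N3 drops to a single bond, and S9-C8 drops to a single bond. What do you find on the right, then? You find one molecule, with a new five-membered ring made of C7, N3, N6, C8 and S9. N3 and N6 carry no formal charge there. C8 is a spiro centre, shared by the four-membered ring and the five-membered ring.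

Throughout this class two molecules become one; each reaction energy is the difference between the separate, relaxed molecules of the two sides: what the product side has, less what the reactant side has; a single level serves throughout, B3LYP-D3(BJ)/def2-SVP in the gas phase, for geometries and harmonic frequencies too; free energies are for ideal gases at 298.15 K, each species at 1 atm. The correction of this step is +17.4 kcal/mol: its reaction energy is -32.9 kcal/mol in electronic energy and -15.5 kcal/mol in free energy. Two molecules end as one, so free motion has turned into vibration: the entropy term alone comes to +15.2 kcal/mol; the remaining +2.2 kcal/mol of the correction comes from zero-point energy and thermal enthalpy. Over 22,021 computed steps of every class in which two molecules become one (up to 28 non-hydrogen atoms), the middle one of the corrections is +18.1 kcal/mol; four in five stay between +16.1 kcal/mol and +19.7 kcal/mol; so a step of no known class is estimated by its electronic reaction energy plus 18.1 kcal/mol, with 2.0 kcal/mol as the margin. That count is mostly of cycloadditions, though, and a whole class of any kind can lie outside its margin, often at about 15 kcal/mol. Among 71 counted steps of this class the median correction is +17.6 kcal/mol; +16.5 kcal/mol to +18.5 kcal/mol holds four in five; the step told here stands inside that range. With the class known, add 17.6 kcal/mol to a further step's electronic reaction energy to get the one in free energy, with a margin of 1.1 kcal/mol (how far that range reaches from its median); the two margins come from how far the corrections scatter; the error of the level itself is in neither. For this step the coarser estimate is -14.8 kcal/mol, the computed value -15.5 kcal/mol: 0.7 kcal/mol away, inside the coarser rule's margin of 2.0 kcal/mol. Worked with the class's median, -32.9 kcal/mol plus 17.6 kcal/mol comes to -15.3 kcal/mol, 0.2 kcal/mol from the computed -15.5 kcal/mol, inside the class's margin of 1.1 kcal/mol; the nearer estimate is the class's.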